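I start with the reactant, `[H]/[O+]=[C:6]1/[N:1]=[N:3][N:4]([CH2-:2])[CH2:5]1`. It is a ring of five atoms: C6, N1, N3, N4 and C5. C6 carries the protonated oxygen, drawn with a positive charge. N4 carries an exocyclic methylene, C2, drawn with a negative charge. C5 is a ring methylene, bonded to N4 on one side and to C6 on the other.

Now the product, `O[C:6](/[N:1]=[N:3]\[N:4]=[CH2:2])=[CH2:5]`. It is an open chain. The ring is gone, so one ring bond has to go. I compare the two drawings atom by atom. C5 is no longer attached to N4. That is the one bond that breaks: C5-N4 is lost. No bond forms.

The other changes are shifts of bond order. C2-N4 rises to a double bond. C6-C5 rises to a double bond, which leaves a terminal methylene next to a hydroxyl-bearing carbon. C6-O drops to a single bond. Both formal charges vanish in the product drawing.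

So my questions are these. How far apart are C5 and N4 at the saddle point? How far has the cleavage come? Have the neighbouring bonds begun to adjust? Where does the charge go on the two atoms that part?

The distance comes up for me now. I take C5-N4 at 1.48 Å at the reactant end of the path as my starting value, and the optimised saddle point has C5-N4 at 1.98 Å at the transition state. The motion there has a single imaginary frequency of 456i cm-1.

For the bookkeeping of electrons, bond orders are Wiberg bond orders in the IAO basis and charges are IAO charges, at B3LYP-D3(BJ)/def2-SVP. On that scale, C5-N4 stands at 51% of its change in bond order at the transition state. The bonds on either side of the cleavage show a C2-N4 bond order of 1.65 and a C6-C5 bond order of 1.26. Across the ring I find a C6-N1 bond order of 1.45 and an N3-N1 bond order of 1.37.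

Next, the charges on the parting atoms. The nitrogen has 0.13 e on N4 at the reactant end of the path and 0.03 e on N4 at the transition state. The carbon has -0.22 e on C5 at the reactant end of the path and -0.30 e on C5 at the transition state.

Does all this happen in one go? In the calculation, the path has a single stage. As for its location between the two ends, the saddle point is central.

Only now do I ask about energy. My convention: the level is ωB97M-V/def2-TZVP//B3LYP-D3(BJ)/def2-SVP in the gas phase and the energies are given in electronic energy, unless something else is named; a barrier is counted from the minimum at the reactant end of the path. How high is the climb? Opening the ring costs a 26.6 kcal/mol barrier in electronic energy above the minimum at the reactant end of the path at ωB97M-V/def2-TZVP//B3LYP-D3(BJ)/def2-SVP in the gas phase. And where does the step end? The open chain is reached with a reaction energy in electronic energy between the minima at the two ends of the path at ωB97M-V/def2-TZVP//B3LYP-D3(BJ)/def2-SVP in the gas phase that comes to 1.1 kcal/mol.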